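`[H]/[O+:2]=[C-:11]/[CH:5]1N(O)[CH:4]=[N:8]1>>On1[cH:4][n:8][c:11]([OH:2])[cH:5]1` is the first reaction. Labelled atoms one by one, read off the reactant `[H]/[O+:2]=[C-:11]/[CH:5]1N(O)[CH:4]=[N:8]1`. C5 is a ring carbon with one hydrogen, and it is the ring atom that carries the side chain. N8 is the ring nitrogen bonded to C5, with no hydrogen and no substituent, drawn with a double bond to C4. C4 is the other ring carbon, again with one hydrogen, bonded to N8 on one side and to the unlabelled nitrogen on the other. The unlabelled nitrogen bears a hydroxyl group and closes the ring back to C5. C11 is the side chain carbon on C5: two neighbours only, C5 and O2, no hydrogen, and a formal negative charge in the drawing. O2 is drawn with a double bond to C11, a formal positive charge and one hydrogen. The ring of the reactant is four-membered, two carbons and two nitrogens in alternation.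

What changes. C11-N8 forms and C5-N8 breaks: N8 lets go of the ring carbon and takes hold of the side chain carbon. C11-O2 drops to a single bond, and C11-C5 gains double-bond character. In the product `On1[cH:4][n:8][c:11]([OH:2])[cH:5]1` C11 is a ring member, bonded to N8 and C5, and O2 is a plain hydroxyl group on it. The product ring is five-membered, and the formal charges of the reactant are gone. The hydroxyl group on the unlabelled nitrogen comes through untouched, and every hydrogen stays on the atom that held it at the start. At the transition state three of the five named atoms form a ring, and a bond that changes lies outside it.

`O[CH2:9][C-:1]=[NH2+:7]>>O/[CH:9]=[CH:1]\[NH2:7]` is the second reaction. Its reactant `O[CH2:9][C-:1]=[NH2+:7]` is an open chain of four heavy atoms. C9 is a methylene carbon: it bears the unlabelled hydroxyl group, H9 and one other hydrogen. C1 is bonded to C9 and N7 and to nothing else, has no hydrogen, and is drawn with a formal negative charge. N7 is drawn with a double bond to C1, a formal positive charge and two hydrogens. What changes. C1-H9 forms and C9-H9 breaks: H9 moves over to the neighbouring carbon. N7-C1 drops to a single bond and C9-C1 rises to a double bond. The product `O/[CH:9]=[CH:1]\[NH2:7]` is an alkene with the hydroxyl group on C9, an amino group on C1, one hydrogen on each of the two carbons, and no formal charge anywhere. At the transition state three of the four named atoms form a ring, and a bond that changes lies outside it.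

Alike, off the drawings: each reactant has a carbon with two neighbours and a formal negative charge, drawn with a double bond to a positively charged atom that carries hydrogen. In each, something held by the carbon next door moves onto this carbon, the double bond to the charged atom goes single, the carbon-carbon bond in between goes double, and the charges vanish. Where they part: the charged atom is oxygen in the first reaction and nitrogen in the second. What moves is a ring nitrogen in the first reaction, and a ring goes from four members to five; what moves in the second reaction is a hydrogen atom, and there is no ring in reactant or product. The first reaction has seven heavy atoms and two hydroxyl groups, the second four heavy atoms, one hydroxyl group and one amino group at the end.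

Sorted by what kind of atom moves and by how many molecules stand on each side, one or more of the bonds that form or break in the second reaction end at a hydrogen atom, in the first reaction none does; both start from one molecule and end as one. The level is ωB97M-V/def2-TZVP on geometries from B3LYP-D3(BJ)/def2-SVP in the gas phase throughout; each barrier is counted from the minimum at the reactant end of the path. Temperature 298.15 K; zero-point and thermal terms from a frequency calculation at B3LYP-D3(BJ)/def2-SVP. The barrier of the first reaction, kind by kind, in kcal/mol: 28.8 (electronic energy), 27.5 (with zero-point energy), 27.3 (enthalpy), 28.0 (free energy, harmonic, 1 atm), 27.8 (free energy, low modes after Grimme, 1 M). The barrier of the second reaction, kind by kind, in kcal/mol: 25.3 (electronic energy), 22.7 (with zero-point energy), 22.5 (enthalpy), 22.9 (free energy, harmonic, 1 atm), 22.9 (free energy, low modes after Grimme, 1 M). A move of the standard state from 1 atm to 1 M changes neither free-energy barrier: one species goes in and one saddle point comes out in each reaction. What is left of the last step once the standard state is set aside, -0.2 in the first reaction and 0.0 kcal/mol in the second, is the low modes' treatment after Grimme.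

Ring nitrogen shift against hydrogen shift: in electronic energy the first reaction's barrier is the higher by 3.5 kcal/mol, in free energy (low modes after Grimme, 1 M) by 4.9 kcal/mol: the gap has grown by 1.4 kcal/mol. For the same pair of shifts, adding zero-point energy moves the second reaction's barrier by -2.6 and the first reaction's by -1.3 kcal/mol: the second reaction's step is the lower by 1.3 kcal/mol. Counted off the drawings, the first reactant has four bonds to hydrogen and the second five; above 2,500 cm-1 the first reaction has four modes in the reactant and four at the saddle point, the second five and four; in both the first count equals the number of bonds to hydrogen atoms. C9-H9 is the one bond to hydrogen that breaks in the second reaction, and the modes above 2,500 cm-1 move the first reaction's barrier by +0.1 and the second's by -3.8 kcal/mol: the second reaction's part is the lower by 3.9 kcal/mol; all other modes together move the first's by -1.4 and the second's by +1.2 kcal/mol. Hydrogen moves in one reaction of the pair and stays put in the other: as in 79 of 100 pairs of this kind, the reaction with a hydrogen among the atoms whose bonds form or break has the lower zero-point step. In the second reaction the bond to hydrogen that is being broken has lost its stiff stretch at the saddle point: that motion has become the way over the barrier; half a quantum of a stretch near 3,000 cm-1, some 4 kcal/mol, is no longer there to be paid. Placing the ring nitrogen shift beside others like it, among the 665 reactions from one molecule with no hydrogen among the atoms whose bonds form or break, whose changing bonds close a ring of three, the zero-point step has a median of -1.8 and its first and last tenth at -2.6 and -1.0 kcal/mol: the first reaction's, -1.3 kcal/mol, lies between these two tenths. Then the hydrogen shift beside others from carbon to carbon: -2.6 kcal/mol is the second reaction's zero-point step; the 830 reactions from one molecule, where a hydrogen goes from carbon to carbon, have a median of -3.7, with the first tenth at -5.2 and the last at -2.7 kcal/mol: it lies above the last.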